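`N#C[C:4]1=[C:1](c2ccccc2Cl)[C@H:8]2O[C@@H:6]1[CH:9]=[CH:3]2`

The cyano group sits on C4. The chlorophenyl ring sits on C1, with its chlorine on the ring carbon next to the point of attachment. C4 and C1 share a double bond. C1 is joined to C8, and C4 is joined to C6. An oxygen bridges C8 and C6. C8 and C6 are also linked through C3 and C9, which share a double bond. I write the step down: `N#C[C:4]1=[C:1](c2ccccc2Cl)[C@H:8]2O[C@@H:6]1[CH:9]=[CH:3]2>>N#C[C:4]#[C:1]c1ccccc1Cl.o1[cH:8][cH:3][cH:9][cH:6]1`. As drawn, from left to right, this step is a retro-Diels-Alder loss of an alkyne from a 7-oxanorbornadiene to a furan.

Now the bonds. C8-C1 breaks. C6-C4 breaks. C4-C1 rises to a triple bond. C8-C3 rises to a double bond. C9-C6 rises to a double bond. C3-C9 drops to a single bond. The oxygen stays on C8 and C6, so the five-membered ring comes out as furan. What remains is the alkyne, with the cyano group on C4 and the chlorophenyl ring on C1.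

How hard should this be? The forecaster reasoned that the cyano group and the chlorophenyl ring would conjugate with the alkyne being formed. It expected both groups to stabilise that fragment and ease the barrier. It judged that the barrier should lie a bit below that of unactivated analogues. The forecaster thought the regained furan ring would be the main driving force. The forecaster reasoned that this gain would offset the loss of two sigma bonds only in part. It concluded that the step should be uphill in electronic energy.

I need an energy now. Barriers are counted from the reactant at its lowest located minimum; unless something else is named they are given in electronic energy, in the gas phase, at ωB97M-V/def2-TZVP//B3LYP-D3(BJ)/def2-SVP. The calculation gives a barrier of 39.0 kcal/mol in electronic energy above the reactant at its lowest located minimum at ωB97M-V/def2-TZVP//B3LYP-D3(BJ)/def2-SVP in the gas phase. As for the height of the climb, the blind forecast of 31.0 kcal/mol for the barrier in electronic energy above the reactant at its lowest located minimum at ωB97M-V/def2-TZVP//B3LYP-D3(BJ)/def2-SVP in the gas phase lies 8.0 kcal/mol under the calculated value.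

Now I go through the kinds of energy, one at a time. Zero-point energy comes next, and the saddle point sits at a barrier of 36.6 kcal/mol in electronic energy with zero-point energy above the reactant at its lowest located minimum at ωB97M-V/def2-TZVP//B3LYP-D3(BJ)/def2-SVP in the gas phase. Enthalpy is my next stop, with a barrier of 37.2 kcal/mol in enthalpy above the reactant at its lowest located minimum at ωB97M-V/def2-TZVP//B3LYP-D3(BJ)/def2-SVP in the gas phase. Then free energy, where I note a barrier of 35.0 kcal/mol in free energy (harmonic, 1 atm) above the reactant at its lowest located minimum at ωB97M-V/def2-TZVP//B3LYP-D3(BJ)/def2-SVP in the gas phase. The low modes get their own treatment, and I write down a barrier of 35.6 kcal/mol in free energy (low modes after Grimme, 1 atm) above the reactant at its lowest located minimum at ωB97M-V/def2-TZVP//B3LYP-D3(BJ)/def2-SVP in the gas phase. The standard state says at which pressure or concentration of each species a free energy is counted. Changing that reference, I arrive at a barrier of 35.6 kcal/mol in free energy (low modes after Grimme, 1 M) above the reactant at its lowest located minimum at ωB97M-V/def2-TZVP//B3LYP-D3(BJ)/def2-SVP in the gas phase.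

Back to bare electronic energy for the starting point. The path has a minimum of its own, and from there I take a barrier of 39.0 kcal/mol in electronic energy above the minimum at the reactant end of the path at ωB97M-V/def2-TZVP//B3LYP-D3(BJ)/def2-SVP in the gas phase.

Where does the step lead? I start with a reaction energy in electronic energy between the minima at the two ends of the path at B3LYP-D3(BJ)/def2-SVP in the gas phase that comes to 6.8 kcal/mol. I note a reaction energy in electronic energy between the minima at the two ends of the path at ωB97M-V/def2-TZVP//B3LYP-D3(BJ)/def2-SVP in the gas phase that comes to 12.6 kcal/mol. I finish with a reaction energy in electronic energy between the separate, relaxed molecules of the two sides at ωB97M-V/def2-TZVP//B3LYP-D3(BJ)/def2-SVP in the gas phase that comes to 17.7 kcal/mol. The blind forecast of 12.0 kcal/mol for the reaction energy in electronic energy between the separate, relaxed molecules of the two sides at ωB97M-V/def2-TZVP//B3LYP-D3(BJ)/def2-SVP in the gas phase lies 5.7 kcal/mol under the calculated value.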